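In the ring of `C1CCC([C@H:3]2O[CH2:6][CH:5]=[CH:7]2)C1`, the ring oxygen joins C3 and C6. C3 carries the cyclopentyl group and H3, C6 carries H6, and the double bond joins C5 and C7, with C7 bonded to C3 and C5 bonded to C6. The step as a whole is `C1CCC([C@H:3]2O[CH2:6][CH:5]=[CH:7]2)C1>>C1CCC([c:3]2o[cH:6][cH:5][cH:7]2)C1.[H][H]`. As drawn, from left to right, this step is a loss of dihydrogen from a five-membered ring (a 1,4-elimination across the ring). The bonds H3-C3 and C6-H6 break, and H3-H6 forms. C3-C7 rises to a double bond, C5-C6 rises to a double bond and C7-C5 drops to a single bond, which leaves the furan ring of `c1coc(C2CCCC2)c1`.

The forecaster reasoned that all of this should happen in a single cyclic transition state. It thought that H3 and H6 would approach each other while both carbon-hydrogen bonds lengthened. The forecaster reasoned that the saddle point would still carry much of the cost of the two weakened bonds. It expected the stabilisation of the forming ring to be only partly developed there. For the reaction energy, the forecaster reasoned that furan would be stabilised too weakly to pay for the loss of hydrogen, and that the step should be uphill.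

For the numbers that follow, energies are given in electronic energy at ωB97M-V/def2-TZVP//B3LYP-D3(BJ)/def2-SVP in the gas phase, unless something else is named, and a barrier is counted from the reactant at its lowest located minimum. The calculation places the saddle point at a barrier in electronic energy above the reactant at its lowest located minimum at ωB97M-V/def2-TZVP//B3LYP-D3(BJ)/def2-SVP in the gas phase that comes to 53.8 kcal/mol. Concerning that climb, the blind forecast of 55.0 kcal/mol for the barrier in electronic energy above the reactant at its lowest located minimum at ωB97M-V/def2-TZVP//B3LYP-D3(BJ)/def2-SVP in the gas phase was 1.2 kcal/mol too high, which counts as a hit. The two sides of the step differ by a reaction energy in electronic energy between the separate, relaxed molecules of the two sides at ωB97M-V/def2-TZVP//B3LYP-D3(BJ)/def2-SVP in the gas phase that comes to 13.9 kcal/mol. The blind forecast of 14.0 kcal/mol for the reaction energy in electronic energy between the separate, relaxed molecules of the two sides at ωB97M-V/def2-TZVP//B3LYP-D3(BJ)/def2-SVP in the gas phase was 0.1 kcal/mol too high, which counts as a hit.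

The same saddle point can be quoted in other kinds of energy. Zero-point vibration enters first, with a barrier in electronic energy with zero-point energy above the reactant at its lowest located minimum at ωB97M-V/def2-TZVP//B3LYP-D3(BJ)/def2-SVP in the gas phase that comes to 49.0 kcal/mol. The enthalpy scale has a barrier in enthalpy above the reactant at its lowest located minimum at ωB97M-V/def2-TZVP//B3LYP-D3(BJ)/def2-SVP in the gas phase that comes to 48.7 kcal/mol. For free energy, the calculation has a barrier in free energy (harmonic, 1 atm) above the reactant at its lowest located minimum at ωB97M-V/def2-TZVP//B3LYP-D3(BJ)/def2-SVP in the gas phase that comes to 49.0 kcal/mol. The standard state of a dissolved species is the fixed concentration at which its free energy is quoted. The counterpart on the concentration scale is a barrier in free energy (harmonic, 1 M) above the reactant at its lowest located minimum at ωB97M-V/def2-TZVP//B3LYP-D3(BJ)/def2-SVP in the gas phase that comes to 49.0 kcal/mol. Separate treatment of the low modes leads to a barrier in free energy (low modes after Grimme, 1 atm) above the reactant at its lowest located minimum at ωB97M-V/def2-TZVP//B3LYP-D3(BJ)/def2-SVP in the gas phase that comes to 49.1 kcal/mol. Its concentration counterpart is a barrier in free energy (low modes after Grimme, 1 M) above the reactant at its lowest located minimum at ωB97M-V/def2-TZVP//B3LYP-D3(BJ)/def2-SVP in the gas phase that comes to 49.1 kcal/mol.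

Turning to other levels on the same structures, on the geometries optimised at B3LYP-D3(BJ)/def2-SVP, the saddle point's and those of the minima on both sides, the barrier in electronic energy above the reactant at its lowest located minimum in the gas phase comes to 51.2 kcal/mol at B3LYP-D3(BJ)/def2-SVP, 51.8 kcal/mol at B3LYP-D3(BJ)/def2-TZVP, 55.2 kcal/mol at M06-2X/def2-TZVP, 50.1 kcal/mol at PBE0-D3(BJ)/def2-SVP and 53.8 kcal/mol at ωB97M-V/def2-TZVP. Against the level of the geometries, the picture divides by method. In electronic energy in the gas phase, the change from B3LYP-D3(BJ)/def2-SVP to B3LYP-D3(BJ)/def2-TZVP//B3LYP-D3(BJ)/def2-SVP moves the barrier, counted from the reactant at its lowest located minimum, by 0.6 kcal/mol, which counts as about the same. In electronic energy in the gas phase, the change from B3LYP-D3(BJ)/def2-SVP to M06-2X/def2-TZVP//B3LYP-D3(BJ)/def2-SVP raises the barrier, counted from the reactant at its lowest located minimum, by 4.0 kcal/mol. In electronic energy in the gas phase, the change from B3LYP-D3(BJ)/def2-SVP to PBE0-D3(BJ)/def2-SVP//B3LYP-D3(BJ)/def2-SVP lowers the barrier, counted from the reactant at its lowest located minimum, by 1.1 kcal/mol.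

Continuum solvent enters last, and going from the gas phase to a conductor-like polarizable continuum model of acetonitrile at B3LYP-D3(BJ)/def2-SVP, in electronic energy, moves the barrier, counted from the reactant at its lowest located minimum, by 0.4 kcal/mol, which counts as about the same. Next, going from the gas phase to the SMD (solvation model based on density) continuum model of acetonitrile at B3LYP-D3(BJ)/def2-SVP, in electronic energy, moves the barrier, counted from the reactant at its lowest located minimum, by 0.4 kcal/mol, which counts as about the same. For the other solvent, going from the gas phase to a conductor-like polarizable continuum model of toluene at B3LYP-D3(BJ)/def2-SVP, in electronic energy, moves the barrier, counted from the reactant at its lowest located minimum, by 0.2 kcal/mol, which counts as about the same. Finally, going from the gas phase to the SMD (solvation model based on density) continuum model of toluene at B3LYP-D3(BJ)/def2-SVP, in electronic energy, moves the barrier, counted from the reactant at its lowest located minimum, by 0.1 kcal/mol, which counts as about the same.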